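A: Start from the drawn structures. The first ester is `CS[C:9](=[S:7])[O:5][CH2:4][CH2:6]C#N`, the second `CS[C:9]([O:5][CH2:4][CH2:6]C)=[S:7]`. In both, O5 carries a chain of three carbons, counting the cyano carbon in the one case and the methyl carbon in the other. What varies is the end group of that chain.

B: Where does that end group sit relative to the reacting atoms?

A: Directly on C6. C6 holds H6, and H6-C6 breaks. The cyano group or the methyl group is therefore attached to an atom that gives up a bond.

B: And the rest of the event?

A: The whole step for the cyano case is `CS[C:9](=[S:7])[O:5][CH2:4][CH2:6]C#N>>CS[C:9]([SH:7])=[O:5].N#C[CH:6]=[CH2:4]`. H6-S7 forms and C4-O5 breaks, while C6, C4, O5, C9, S7 and H6 make up a ring of six atoms. An alkene leaves, and the sulfur part keeps H6.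

B: Then the questions. How high is each barrier? How long is H6-C6 in each transition state? Does the leaving oxygen respond to a group two atoms away?

A: A convention to begin with: energies are given in electronic energy at ωB97M-V/def2-TZVP//B3LYP-D3(BJ)/def2-SVP in the gas phase, unless something else is named, and a barrier is counted from the reactant at its lowest located minimum. At this level of theory, the barrier of the 2-cyanoethyl member and that of the propyl member lie 0.4 kcal/mol apart, which counts as about the same.

B: Turn to the saddle points. The varied group stands on C6. H6-C6 is the bond I ask about at the outset.

A: The calculation gives a distance for each member: H6-C6 at the transition state of the 2-cyanoethyl member, 1.36 Å, is longer than that bond at the transition state of the propyl member, 1.24 Å.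

B: The same hydrogen travels toward S7. How close is it?

A: In these geometries H6-S7 at the transition state of the 2-cyanoethyl member, 1.66 Å, is shorter than that bond at the transition state of the propyl member, 1.82 Å.

B: And the bond at the other end of the chain, C4-O5?

A: There C4-O5 at the transition state of the propyl member, 2.06 Å, is longer than that bond at the transition state of the 2-cyanoethyl member, 1.91 Å.

B: Lengths are one gauge. How far has each bond come in bond order?

A: A note on the meaning: the bond orders are of Wiberg's kind, in the IAO basis, at B3LYP-D3(BJ)/def2-SVP. Within the cyano case, H6-C6 and H6-S7 are about equally far along at the transition state of the 2-cyanoethyl member, and C4-O5 and H6-C6 are about equally far along at the transition state of the 2-cyanoethyl member.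

B: And in the propyl case?

A: By the same gauge, C4-O5 is further along than H6-C6 at the transition state of the propyl member, and at the transition state of the propyl member, H6-S7 is less advanced than C4-O5.

B: How evenly do the bonds change, side by side?

A: The model gives one index for that: the synchronicity at the transition state of the propyl member, 0.79, is smaller than that at the transition state of the 2-cyanoethyl member, 0.96.

B: The average progress?

A: Over the three bonds, the mean share of their change in bond order that the three forming and breaking bonds have made at the transition state of the propyl member, 45%, is smaller than that at the transition state of the 2-cyanoethyl member, 51%, and the transition state is central in both members.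

B: Where does each step end?

A: At this level the reaction energy in electronic energy between the separate, relaxed molecules of the two sides at ωB97M-V/def2-TZVP//B3LYP-D3(BJ)/def2-SVP in the gas phase for the propyl member, 11.8 kcal/mol, and that for the 2-cyanoethyl member, 12.2 kcal/mol, are about the same.

B: Finally, the barriers at the level of the geometries themselves?

A: There the calculation finds that the barrier at B3LYP-D3(BJ)/def2-SVP for the propyl member, 39.6 kcal/mol, and that for the 2-cyanoethyl member, 39.3 kcal/mol, are about the same.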